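Which groups sit on or next to the reacting atoms of `CC(=O)[N-:1]/[N+:3](C)=[N:4]/C.CO[C:9](C)=[CH2:8]>>CO[C@@:9]1(C)[N:1](C(C)=O)[N:3](C)[N:4](C)[CH2:8]1`? In the azimine `CC(=O)[N-:1]/[N+:3](C)=[N:4]/C`, the chain of three nitrogens runs N1, N3, N4. N1 carries an acetyl group and the formal negative charge, so the carbonyl carbon of that group stands next to a reacting atom. N3, in the middle of the chain, carries a methyl group and the formal positive charge. N4, at the other end, carries a methyl group of its own. In the alkene `CO[C:9](C)=[CH2:8]`, C9 carries a methoxy group and a methyl group, and C8 is a methylene end with two hydrogens and no other group.

What kind of step is this?

As drawn, from left to right, this step is a 1,3-dipolar cycloaddition of an azimine to an alkene.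

Which atoms become joined? The two ends of the nitrogen chain meet the two ends of the alkene. N4-C8 forms: this new bond joins the methyl-bearing nitrogen to the methylene end. N1-C9 forms: this new bond joins the acetyl-bearing nitrogen to the carbon with the methoxy and methyl groups.

What becomes of the double bonds as drawn? N4-N3 is double in the azimine, and it drops to a single bond. C8-C9 is double in the alkene, and it drops to a single bond. The groups on the reacting atoms stay where they are.

What does the product look like? The product `CO[C@@:9]1(C)[N:1](C(C)=O)[N:3](C)[N:4](C)[CH2:8]1` holds a five-membered ring of three nitrogens and two carbons. Going round it from C9, the atoms run N1, N3, N4, C8 and back to C9. The formal charges of the azimine are gone, and each of the three nitrogens now has three single bonds as drawn, apart from the carbonyl of the acetyl group, which stays on N1 as a side chain. C9 is now a stereocentre, bearing the methoxy group, the methyl group, N1 and C8.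

What shape does the transition state have? It is endo. Endo and exo go by the alkene's methyl group here, and not by its ether group.

At B3LYP-D3(BJ)/def2-SVP in the gas phase: electronic energies, counted from the complex of the two partners; a bond's progress is the share made of its change in Wiberg bond order between the path's two ends. 17.7 kcal/mol up to the saddle point, -25.1 kcal/mol from end to end of the path. The saddle point has N4-C8 at 2.02 Å (bond order 0.46) and N1-C9 at 2.25 Å (bond order 0.27). The 45 steps of its class, computed alike, have a median of 39% for how far the two forming bonds have come at the saddle point, and eight of ten lie between 35% and 41%; here it is 38% on the mean: this step lies inside that span. Cut in two at their median reaction energy, -26.9 kcal/mol, these steps part so: the more downhill half has its saddle points at a median of 38%, the other half at 40%: in this class the bonds have come less far at the saddle points of the more downhill steps; this step is of the less downhill half. Three classes, computed alike and ordered by their median reaction energies, each with that median and, behind it, the median of how far the bonds have come at its saddle points: 166 steps of the kind a 1,3-dipolar cycloaddition of a nitrile ylide to an alkene: -61.9 kcal/mol, 23%; this step's own class, 45 steps: -26.9 kcal/mol, 39%; 382 steps of the kind an azide-tetrazole ring closure: +0.9 kcal/mol, 36%. In this step's class the bonds have come within 4 points of the class's median in eight of ten or more of the steps: so much to allow for on a next step of the class; less far the more downhill that next step is. At the more reliable ωB97M-V/def2-TZVP the median reaction energy for the 1,3-dipolar cycloaddition of a nitrile ylide to an alkene would be about -70 kcal/mol in place of -61.9 kcal/mol. At ωB97M-V/def2-TZVP the median reaction energy for the azide-tetrazole ring closure would be about -5 kcal/mol in place of +0.9 kcal/mol, so over half of the steps counted for it are downhill, not uphill.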